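Let us put the step on the board: `CC(C)(C)c1cc(-c2n[nH]c(-c3ccc(Cl)c(Cl)c3)n2)[c:3]([O-:2])c(C(C)(C)C)c1.[CH3:5][Br:1]>>CC(C)(C)c1cc(-c2n[nH]c(-c3ccc(Cl)c(Cl)c3)n2)[c:3]([O:2][CH3:5])c(C(C)(C)C)c1.[Br-:1]`. The step is a displacement of halide from an alkyl halide by an aryloxide.

The forecaster pictured O2 attacking C5 from the back, with bromide expelled opposite. As drawn, O2-C5 forms and C5-Br1 breaks. The forecaster reasoned that the oxygen should be a fairly weak anionic nucleophile because its charge would spread into the ring and on into the triazole and dichlorophenyl system. It judged that the neighbouring tert-butyl group would cost only a small penalty, since the bromomethane would be small enough to approach above the ring. The forecaster argued that bromide would leave readily but that a delocalised aryloxide would gain less driving force than a localised alkoxide. From these weights the forecaster inferred a value for the barrier. It reasoned that a moderately exothermic step would leave the carbon-bromine bond stretched at the transition state and the forming carbon-oxygen bond long.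

Now we uncover the calculation. A neural network potential named OrbMol v2 supplied both geometries and energies. Gas-phase free energy (298 K, 1 atm, low modes after Grimme) is meant, counted from the complex of both partners, unless said otherwise.

How high is the climb, then? The step comes out with a barrier of 11.5 kcal/mol. The blind guess of 13.0 kcal/mol for the barrier lies 1.5 kcal/mol over the calculated value. The barrier is that of a single initial conformer.

Next we turn to geometry. On the board, C3 carries O2 in the substrate, and C5 carries Br1 in the bromomethane. We look at how the three reacting atoms are arranged at the saddle point, and the calculation gives an angle O2-C5-Br1 of 178° at the transition state. Now take the bond to bromine: the reactants show C5-Br1 at 1.97 Å at the path's start, and the saddle point shows a C5-Br1 length of 2.36 Å in the transition structure. On that distance, the forecast of 2.33 Å for C5-Br1 is 0.03 Å shorter than the calculated value.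

Distances are one description, and we can add a second. The charges and the Wiberg bond orders were computed with GFN2-xTB. Writing these beside our sketch of the saddle point, we put down a bond order of 0.55 for C5-Br1 at the saddle. On the oxygen side, the same sketch carries a bond order of 1.30 for C3-O2 and a bond order of 0.34 for O2-C5.

That leaves the distance between oxygen and carbon. The product has O2-C5 of length 1.43 Å at the path's product end, and the saddle point shows an O2-C5 length of 2.05 Å in the transition state. The guess of 2.02 Å for O2-C5 is 0.03 Å shorter than the calculated value. The potential approximates ωB97M-V with def2-TZVPD.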